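Look at `[H]/N=[C:5](\N)[C:8](=O)/[N:6]=[CH:1]/C` the way the forecaster did, with nothing but the drawing in hand. The forecaster pictured a ring of reacting atoms that would be cramped for passing a hydrogen across. It reasoned that the angle of the hydrogen transfer should be poor in a ring of that size.

What has to happen? You can read it off the structures. H1 sits on the imine carbon C1, and C1 is bonded to N6, N6 to the carbonyl carbon C8, and C8 to the amidine carbon C5. In the products `C[C-:1]=[N+:6]=[C:8]=O` and `[H]/N=[CH:5]\N`, the former H1 is found on C5. C1-H1 breaks, C5-H1 forms, and C8-C5 breaks, which cuts the molecule into two fragments. One fragment is drawn with a negative formal charge on C1 and a positive one on N6.

That charged fragment was the forecaster's second concern. The forecaster judged that a dipole of this kind should be costly to make, and it thought that the methyl group on C1 would help little. The forecaster argued that the amidine carbon would offer no good stabilisation as it leaves. The forecaster concluded that the transition state should be late. It expected H1 to be drawn away from C1 at that point, and it expected the bond from C8 to C5 to be largely gone. For the barrier the forecaster expected a value above those of ordinary pericyclic steps.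

Now to the calculation, and geometry comes before energy. Where does H1 begin? The optimised reactant has C1-H1 measuring 1.10 Å at the reactant end of the path. At the saddle point, where the reacting atoms form a ring of five atoms, you find C1-H1 measuring 1.63 Å at the transition state. The forecast of 1.40 Å for C1-H1 came out 0.23 Å too short. On the receiving side, C5-H1 at the transition state, 1.22 Å, is shorter than C1-H1, 1.63 Å.

And the bond between the two carbons? It starts as C8-C5 measuring 1.54 Å at the reactant end of the path, and the saddle point shows C8-C5 measuring 2.14 Å at the transition state. On this length, the forecast of 2.05 Å for C8-C5 came out 0.09 Å too short, which counts as a hit.

How far has each bond come? A word on the yardstick: the charges are IAO charges and the bond orders are of Wiberg's kind, in the IAO basis, at B3LYP-D3(BJ)/def2-SVP. By that yardstick, C5-H1 has made 73% of its change in bond order at the transition state, and C1-H1 has made 72% of its change in bond order. For the bond that splits the molecule, C8-C5 has made 71% of its change in bond order. You can also take them as one figure: the three forming and breaking bonds have made 72% of their change in bond order on average. The same analysis yields a synchronicity of 0.99 at the transition state, and the path has a single stage. As to where on the path the saddle point lies, the blind forecast that the transition state would be late holds: the transition state is late.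

Which motion carries the molecule over the top? The saddle point has a single imaginary frequency of 515i cm-1. Within that mode, of the stretching of the three forming and breaking bonds in the imaginary mode, C1-H1 makes up 49%.

That leaves the energies. The convention is this: what follows is electronic energy at ωB97M-V/def2-TZVP on geometries from B3LYP-D3(BJ)/def2-SVP in the gas phase wherever nothing else is named, with each barrier counted from the minimum at the reactant end of the path. Between the two ends the computation places a reaction energy in electronic energy between the minima at the two ends of the path at ωB97M-V/def2-TZVP//B3LYP-D3(BJ)/def2-SVP in the gas phase that comes to 62.4 kcal/mol. How high is the climb? The geometry level itself yields a barrier in electronic energy above the minimum at the reactant end of the path at B3LYP-D3(BJ)/def2-SVP in the gas phase that comes to 77.6 kcal/mol. A second functional on the same structures returns a barrier in electronic energy above the minimum at the reactant end of the path at M06-2X/def2-TZVP//B3LYP-D3(BJ)/def2-SVP in the gas phase that comes to 82.0 kcal/mol. A third functional, again on those structures, comes out with a barrier in electronic energy above the minimum at the reactant end of the path at ωB97M-V/def2-TZVP//B3LYP-D3(BJ)/def2-SVP in the gas phase that comes to 81.8 kcal/mol. The blind forecast of 58.0 kcal/mol for the barrier in electronic energy above the minimum at the reactant end of the path at ωB97M-V/def2-TZVP//B3LYP-D3(BJ)/def2-SVP in the gas phase came out 23.8 kcal/mol too low.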